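What happens to the atoms in this step: `c1csc([C:3]#[N+:8][O-:7])c1.N#CC[CH:4]=[CH2:1]>>N#CC[C@H:4]1[O:7][N:8]=[C:3](c2cccs2)[CH2:1]1`?

A good place to begin is the drawing, so let us read it slowly, group by group. On the left, C3 carries a thiophene ring, bonded through the ring carbon next to sulfur, and C3 is joined by a triple bond to N8. N8 bears a formal positive charge, and O7, bonded to N8, bears a formal negative charge. So the reacting part of this molecule is a chain of three atoms: C3, N8 and O7.

The second molecule has a carbon-carbon double bond between C1 and C4. C1 is a methylene end with two hydrogens. C4 carries one hydrogen and a cyanomethyl group, so the cyano group stands one carbon away from C4.

Now look at the right side. C4, O7, N8, C3 and C1 make up a ring of five atoms. Two bonds form, C3-C1 and O7-C4. Each joins an end of the chain to an end of the double bond: C3 goes to the methylene end C1, and O7 goes to C4, the carbon with the substituent. C1-C4 drops to a single bond. C3-N8, triple on the left, is drawn double on the right. The thiophene ring stays on C3 and the cyanomethyl group stays on C4. No hydrogen moves between the molecules, and the cyano group keeps its bonds as drawn.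

The step drawn here, read from left to right, is a 1,3-dipolar cycloaddition of a nitrile oxide to an alkene.

For the numbers that come now, unless something else is named, an energy here is an electronic energy at B3LYP-D3(BJ)/def2-SVP in the gas phase and a barrier is counted from the complex of the two partners. For the bonds, the bond orders are of Wiberg's kind, in the IAO basis.

Now let us walk the path from the reactant end. Where does the transition state lie? The transition state is reached at 34% of the stretch of the path in which the bonds change. The atoms to look at there are C3 and C1, then O7 and C4. The point at 34% of the stretch of the path in which the bonds change has an electronic energy at B3LYP-D3(BJ)/def2-SVP in the gas phase of 15.8 kcal/mol above the complex of the two partners, with 2.19 Å for C3-C1 (bond order 0.30), 2.32 Å for O7-C4 (0.22).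

How high is the barrier, then? The climb comes out as a barrier of 15.8 kcal/mol in electronic energy above the complex of the two partners at B3LYP-D3(BJ)/def2-SVP in the gas phase. The calculation also has a barrier of 17.8 kcal/mol in electronic energy above the complex of the two partners at ωB97M-V/def2-TZVP//B3LYP-D3(BJ)/def2-SVP in the gas phase.

Is this transition state early or late? At the transition state the two forming bonds stand, on average, at 27% of their change in bond order; under 40% counts as early and over 60% as late, so it is early; the per cent of the stretch measures something else, the place on the way. The path runs in one stage.

The bonds to look at next are again C3-C1 and O7-C4. The point at 98% of the stretch of the path in which the bonds change has an electronic energy at B3LYP-D3(BJ)/def2-SVP in the gas phase of 27.4 kcal/mol below the complex of the two partners, with 1.56 Å for C3-C1 (bond order 0.96), 1.61 Å for O7-C4 (0.84). The path goes on beyond the point at 98% of that stretch: the energy there is still 8.9 kcal/mol above the minimum at the product end of the path. In the calculation the step has a reaction energy that comes to -36.3 kcal/mol in electronic energy between the minima at the two ends of the path at B3LYP-D3(BJ)/def2-SVP in the gas phase. B3LYP-D3(BJ)/def2-SVP puts this step's reaction energy too high: on the same geometries ωB97M-V/def2-TZVP gives -45.3 kcal/mol.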